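Student: Methacrolein and cyclopropene can add to each other endo or exo; what separates the two ways, and by how much?

Tutor: Begin with what is drawn. The aldehyde partner is `C[C:3](=[CH2:2])[CH:1]=[O:5]`. Its chain of reacting atoms runs from the methylene carbon C2 through C3 and C1 to the oxygen O5. The methyl group sits on C3, an inner atom of that chain, and C3 makes no new bond to the other molecule. The other partner is `C1[CH:8]=[CH:7]1`, a ring of three carbons in which C7 and C8 share the double bond, and the third carbon is a methylene group.

Both ways change the same bonds. C2-C8 forms and O5-C7 forms. C2-C3 drops to a single bond, C1-O5 drops to a single bond, C8-C7 drops to a single bond, and C3-C1 rises to a double bond. At the transition state the reacting atoms form a ring of six atoms. The fork lies in the geometry of approach alone, endo or exo. As drawn, the endo path ends at `CC1=CO[C@@H]2C[C@@H]2C1`, the exo path at `CC1=CO[C@H]2C[C@H]2C1`, but these are mirror images, and each path gives both.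

What would one say from the structures alone? The forecaster reasoned that the bent bonds of the small ring could overlap with the developing pi system of the aldehyde partner in the endo approach. It reasoned that the exo approach would give this up and would get hardly anything in return, since the ring methylene was thought to be compact and the methyl group on C3 was thought to be remote from both bonding ends. The forecaster argued that the oxygen end should weaken such an overlap, and that an uneven making of the two new bonds should weaken it further. The forecaster expected that the endo path would have the lower barrier, by a narrow margin.

A word on conventions: energies are given in electronic energy at ωB97M-V/def2-TZVP//B3LYP-D3(BJ)/def2-SVP in the gas phase, unless something else is named, and a barrier is counted from the separated molecules. On the order of the two barriers, the blind forecast that the endo path would have the lower barrier holds: the barrier in electronic energy above the separated molecules at ωB97M-V/def2-TZVP//B3LYP-D3(BJ)/def2-SVP in the gas phase on the exo path, 19.2 kcal/mol, is higher than that on the endo path, 14.7 kcal/mol. The blind forecast of 1.5 kcal/mol for the gap by which the endo path would lie below the other, both barriers taken in electronic energy above the separated molecules at ωB97M-V/def2-TZVP//B3LYP-D3(BJ)/def2-SVP in the gas phase, came out 3.0 kcal/mol too small.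

Stated as the calculation has it, the barrier in electronic energy above the separated molecules at ωB97M-V/def2-TZVP//B3LYP-D3(BJ)/def2-SVP in the gas phase of the exo path lies 4.5 kcal/mol above that of the endo path, and the endo path is favoured over the exo path, of the paths computed.

Now look at the two saddle points for what sets them apart. For the words on how far a bond has come, the bond orders are of Wiberg's kind, in the IAO basis, at B3LYP-D3(BJ)/def2-SVP. By that measure, the transition state is early in both paths. Between the two new bonds, C2-C8 is further along than O5-C7 at the endo transition state. Setting one saddle point beside the other, the two paths are about the same in the C2-C8 distance, the O5-C7 distance, the share of its change in bond order that C2-C8 has made and the share of its change in bond order that O5-C7 has made, all at the transition state.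

The product side is the next thing to ask about, and there the reaction energy in electronic energy between the separate, relaxed molecules of the two sides at ωB97M-V/def2-TZVP//B3LYP-D3(BJ)/def2-SVP in the gas phase on the endo path, -53.4 kcal/mol, and that on the exo path, -53.4 kcal/mol, are about the same.

One more check is the level at which the geometries themselves were optimised, where the barrier in electronic energy above the separated molecules at B3LYP-D3(BJ)/def2-SVP in the gas phase on the exo path, 12.4 kcal/mol, is higher than that on the endo path, 8.4 kcal/mol.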